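Start with the groups on or next to the reacting atoms in this step: `C[CH:4]=[N+:3]=[N-:7].C[C:5]([N+](=O)[O-])=[CH2:8]>>C[C@@H:4]1[N:3]=[N:7][C@:5](C)([N+](=O)[O-])[CH2:8]1`. The step drawn here, read from left to right, is a 1,3-dipolar cycloaddition of a diazo compound to an alkene.

What is the diazo compound here? It is `C[CH:4]=[N+:3]=[N-:7]`, a chain of three atoms: C4, N3 and N7. C4 carries a methyl group and one hydrogen and is double-bonded to N3. N3 bears the formal positive charge, and N7, at the end of the chain, bears the formal negative charge and is double-bonded to N3.

And the alkene? It is `[CH2:8]=[C:5](C)[N+](=O)[O-]`. One alkene carbon, C5, carries two groups: a methyl group and a nitro group, whose nitrogen is bonded directly to C5. The other alkene carbon, C8, is a methylene end with two hydrogens.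

Which atoms meet? Two bonds form. C4-C8 joins the substituted carbon of the diazo chain to the methylene end of the alkene. N7-C5 joins the end nitrogen of the chain to the carbon that holds the nitro group. In the same step, C4-N3 drops to a single bond and C8-C5 drops to a single bond. What about the nitro group? Its bonds are drawn alike on both sides of the arrow.

What is new in the product, `C[C@H:4]1[CH2:8][C@@:5](C)([N+](=O)[O-])[N:7]=[N:3]1`? A five-membered ring closes through C4, N3, N7, C5 and C8, with a nitrogen-nitrogen double bond in the ring and formal charges gone from N3 and N7. C8 is now a ring methylene. C4 and C5 are now stereocentres: C4 holds its methyl group and hydrogen, and C5 holds its methyl and nitro groups.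

Counted from the complex of the two partners: electronic energies, gas phase, geometries from B3LYP-D3(BJ)/def2-SVP throughout. From the separated molecules this step's barrier at B3LYP-D3(BJ)/def2-SVP reads 1.9 kcal/mol; they first bind to a complex 7.1 kcal/mol below them, and from that complex the barriers here are counted. The depth of the complex is no sharp number here: in a double-zeta basis close partners borrow each other's basis functions, and that lowers both the complex and the transition state by a few kcal/mol against the separated molecules. This step's barrier is 9.0 kcal/mol at B3LYP-D3(BJ)/def2-SVP and 10.9 kcal/mol at ωB97M-V/def2-TZVP: it moves by +1.9 kcal/mol. In its class, 674 steps computed alike, the same change comes to +2.0 kcal/mol in the median and to between +1.0 kcal/mol and +3.0 kcal/mol in eight of ten: this step lies inside that span. Add the class's median to a barrier at B3LYP-D3(BJ)/def2-SVP: in eight of ten or more of these steps the sum lay within 1.0 kcal/mol of the barrier at ωB97M-V/def2-TZVP; on a next step of the class allow for as much. This step's own sum, 11.0 kcal/mol, misses its barrier at ωB97M-V/def2-TZVP by 0.1 kcal/mol: within the allowance; without the median added the miss is 1.9 kcal/mol; this step is itself among the 674 steps counted.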